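I start at the reactant end of the path, with every bond as drawn. The reactant is `[H]/[C-:3]=[C:8]1\[C@H](N)C[CH:5]=[NH+:4]1`. I read it atom by atom. There is a ring of five atoms. N4 sits in it and carries a formal positive charge and a hydrogen. N4 is double-bonded to C5 on one side and single-bonded to C8 on the other. C8 is a ring carbon. It also holds a double bond that leaves the ring and ends at C3. C3 carries one hydrogen and a formal negative charge. The remaining ring atoms are a methylene carbon next to C5 and a carbon that bears an amino group next to C8.

Now the product, `[H]/[N:4]=[CH:5]/CC(N)[C:8]#[CH:3]`. The ring is gone. I see an open chain. One end is an imine: N4, still with its hydrogen, double-bonded to C5. The other end is a terminal alkyne made of C8 and C3. The formal charges are gone too.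

What has to happen? I compare the two drawings. N4-C8 breaks. That opens the ring. The double bond between C8 and C3 is drawn as a triple bond in the product. The whole change is `[H]/[C-:3]=[C:8]1\[C@H](N)C[CH:5]=[NH+:4]1>>[H]/[N:4]=[CH:5]/CC(N)[C:8]#[CH:3]`. The amino group and the methylene carbon keep their bonds.

I fix my questions. How long is N4-C8 at the top of the path? Where in the stretch of bond change does the transition state lie? How high is the barrier? What is left of N4-C8 further on?

I need conventions for this. For the energies, the level is B3LYP-D3(BJ)/def2-SVP in the gas phase and the energies are given in electronic energy, unless something else is named; a barrier is counted from the minimum at the reactant end of the path. For the bonding, the charges are IAO charges and the bond orders are of Wiberg's kind, in the IAO basis.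

I walk forward. The thing to watch is the ring bond between the charged nitrogen and the carbon that carries the exocyclic double bond. The calculation finds that 35% into the stretch of the path in which the bonds change, the electronic energy at B3LYP-D3(BJ)/def2-SVP in the gas phase stands at 9.7 kcal/mol above the minimum at the reactant end of the path; N4-C8 is 1.77 Å long (bond order 0.53). As for the saddle point, the transition state lies at 35% of the stretch of the path in which the bonds change. And the ring bond itself: N4-C8 is half changed at 36% of that stretch.

Is there a stop on the way, or one continuous event? The calculation finds that the path has a single stage.

Now the height. Along this path the calculation gives a barrier of 9.7 kcal/mol in electronic energy above the minimum at the reactant end of the path at B3LYP-D3(BJ)/def2-SVP in the gas phase. On the same geometries the second level gives a barrier of 8.1 kcal/mol in electronic energy above the minimum at the reactant end of the path at ωB97M-V/def2-TZVP//B3LYP-D3(BJ)/def2-SVP in the gas phase.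

I move on past the top. I keep my eye on the same two atoms, N4 and C8, and on the energy beside them. How much bond remains between them once the chain has opened out? The calculation finds that 77% into the stretch of the path in which the bonds change, the electronic energy at B3LYP-D3(BJ)/def2-SVP in the gas phase stands at -5.0 kcal/mol above the minimum at the reactant end of the path; N4-C8 is 2.16 Å long (bond order 0.12).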